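`CC[C@H]1[C@H](C=O)[C@@H:8]2[C:3](=O)[O:7][C@H:5]1[CH:6]=[CH:2]2>>O=[C:3]=[O:7].CC[C@H]1[C@H](C=O)[CH:8]=[CH:2][CH:6]=[CH:5]1`

`O=C[C@H]1[C@H](Cl)[C@@H:5]2[CH:6]=[CH:2][C@H:8]1[C:3](=O)[O:7]2>>O=[C:3]=[O:7].O=C[C@H]1[C@H](Cl)[CH:5]=[CH:6][CH:2]=[CH:8]1`

The pair shown is made of two reactions of a single class: each time, from left to right as drawn, a retro-Diels-Alder loss of carbon dioxide from the bicyclic adduct of a 2-pyrone and an alkene.

What stays the same in the ethyl member and the chloro member is the frame of the left-hand side: one bicyclic molecule, a six-membered carbon ring in which C5 and C8 are joined a second time through a two-atom ester bridge, O7 on C5 and the carbonyl carbon C3 on C8. In the ring, C6 on C5 and C2 on C8 carry the C2-C6 double bond, and the ring carbon next to C8 bears an aldehyde group. The right-hand side of each member holds two molecules: carbon dioxide, built from C3, O7 and the carbonyl oxygen, and a cyclohexadiene. The bonds C8-C3 and C5-O7 are gone. C8-C2 rises to a double bond, C6-C5 rises to a double bond, C2-C6 drops to a single bond, and O7-C3 rises to a double bond. The one group changed is the substituent on the ring carbon next to C5: an ethyl group in the ethyl member, a chlorine atom in the chloro member. On both sides it stands on that same carbon, next to C5, which on the right-hand side is a double-bond carbon of the cyclohexadiene.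

Both reaction energies are defined alike: the difference between the separate, relaxed molecules of the two sides, with the left-hand side subtracted; the same structures, optimised at B3LYP-D3(BJ)/def2-SVP, are used for both kinds of energy, and the harmonic frequencies come from that level; neither the level nor the medium changes: each number is a reaction energy at B3LYP-D3(BJ)/def2-SVP in the gas phase; reaction energies are ranked with their signs, the more negative being the lower, and not ranked at 1.0 kcal/mol or less apart; zero-point correction means adding, for each molecule, the energy that its harmonic vibrations keep at absolute zero.

The ethyl member has a reaction energy of -3.2 kcal/mol in electronic energy, the chloro member one of -5.9 kcal/mol, so that the chloro member lies 2.7 kcal/mol lower.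

For the reaction energy in the zero-point-corrected energy the calculation returns -6.7 kcal/mol for the ethyl member and -9.3 kcal/mol for the chloro member: the chloro member is lower in reaction energy by 2.6 kcal/mol.

The difference, the chloro member's reaction energy less the ethyl member's, is what a formal exchange would cost or give: the chloro member's reaction forwards together with the ethyl member's backwards.

On going from electronic energy to the zero-point-corrected energy the reaction energy of the ethyl member shifts by -3.5 kcal/mol, the one of the chloro member by -3.4 kcal/mol; the difference was -2.7 kcal/mol and becomes -2.6 kcal/mol: a change of 0.1 kcal/mol.

For this class the count runs over 107 pairs, which draw on 109 reactions: signs aside, the median is 3.7 kcal/mol for a reaction energy's shift and 0.1 kcal/mol for a difference's change, and 0.2 kcal/mol bounds the change in eight pairs out of ten; a lower member is named in electronic energy in 50 pairs; in the zero-point-corrected energy that member stays lower in 48, gives way in none, and the call is too close in 2; this pair was itself counted for the class.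

For a pair of the class that was not counted, estimate the difference in the zero-point-corrected energy by the one in electronic energy; eight times out of ten the two lie within 0.2 kcal/mol; of the 50 ranked pairs the ranking survives in 48; one reaction energy alone shifts by 3.7 kcal/mol in the median, at least double the 0.1 kcal/mol of a difference; whether the harmonic treatment is right in itself, these counts do not say.

Held against that rule, this pair's difference changes by 0.1 kcal/mol, within the rule's 0.2 kcal/mol; the ranking is the same both times: the chloro member lies lower in electronic energy and in the zero-point-corrected energy.

How often such an estimate holds was counted on some computed cases of the class; for further cases it may hold less often.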